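The forecaster could see the drawn structures and the list of bonds that change; it could see no number of the calculation. The step on the page is `CC(=O)OC[CH2:8][C:6](=O)[N:1]=[N+:2]=[N-:7]>>CC(=O)OC[CH2:8][N:1]=[C:6]=O.[N:2]#[N:7]`. In the acyl azide `CC(=O)OC[CH2:8][C:6](=O)[N:1]=[N+:2]=[N-:7]`, C8 is a methylene carbon bonded to the carbonyl carbon C6, and the azide chain runs from C6 through N1 and N2 to N7. The ester group hangs on the carbon next to C8. In the isocyanate `CC(=O)OC[CH2:8][N:1]=[C:6]=O`, C8 is bonded to N1, and N2 and N7 leave as dinitrogen, `[N:2]#[N:7]`. One bond forms and two break: C8-N1 forms, while C8-C6 and N1-N2 break. C6-N1 rises to a double bond, and N2-N7 to a triple bond.

The forecaster reasoned that the ester group would be too remote from the reacting atoms to push or pull on C8. It expected the barrier to stay almost untouched by that group. The forecaster argued that a plain primary carbon would migrate less readily than an aryl group or a hydride, so the barrier should sit in the usual range for simple acyl azides. At the saddle point, N1-N2 should be stretched beyond a normal single bond. The forming C8-N1 bond was expected to be still long. The forecaster reasoned that the breaking and forming bonds would both stand near midway, and it thought the energy release would come mainly after dinitrogen had gone. The forecaster concluded that the transition state would be central.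

Now to the calculation. Energies are given in electronic energy at ωB97M-V/def2-TZVP//B3LYP-D3(BJ)/def2-SVP in the gas phase, unless something else is named, and a barrier is counted from the reactant at its lowest located minimum. Across the whole step, the calculation has a -53.3 kcal/mol reaction energy in electronic energy between the separate, relaxed molecules of the two sides at ωB97M-V/def2-TZVP//B3LYP-D3(BJ)/def2-SVP in the gas phase. The next question is what the surroundings do to the climb. Going from the gas phase to the SMD (solvation model based on density) continuum model of acetonitrile at B3LYP-D3(BJ)/def2-SVP, in electronic energy, moves the barrier, counted from the reactant at its lowest located minimum, by 0.2 kcal/mol, which counts as about the same, and going from the gas phase to the SMD (solvation model based on density) continuum model of toluene at B3LYP-D3(BJ)/def2-SVP, in electronic energy, moves the barrier, counted from the reactant at its lowest located minimum, by 0.2 kcal/mol, which counts as about the same. Then comes the height of the climb, method by method. The barrier in electronic energy above the reactant at its lowest located minimum in the gas phase, always with the saddle point and the minima on both sides as optimised at B3LYP-D3(BJ)/def2-SVP, comes to 36.1 kcal/mol at B3LYP-D3(BJ)/def2-SVP, 31.6 kcal/mol at B3LYP-D3(BJ)/6-31G(d), 41.4 kcal/mol at PBE0-D3(BJ)/def2-SVP, 32.5 kcal/mol at ωB97X-D/6-311+G(d,p) and 28.1 kcal/mol at ωB97M-V/def2-TZVP. The blind forecast of 28.0 kcal/mol for the barrier in electronic energy above the reactant at its lowest located minimum at ωB97M-V/def2-TZVP//B3LYP-D3(BJ)/def2-SVP in the gas phase lies 0.1 kcal/mol under the calculated value and counts as a hit.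

The saddle point itself has a single imaginary frequency of 538i cm-1. Of the stretching of the three forming and breaking bonds in the imaginary mode, N1-N2 makes up 73%. For the bond to the leaving nitrogen, the calculation sets N1-N2 measuring 1.24 Å at the reactant end of the path beside N1-N2 measuring 1.82 Å at the transition state. The forecast of 1.80 Å for N1-N2 is 0.02 Å shorter than the calculated value and counts as a hit. The optimised structure has C8-N1 measuring 2.17 Å, on the way to C8-N1 measuring 1.44 Å at the product end of the path. The blind forecast of 2.00 Å for C8-N1 at the transition state is 0.17 Å shorter than the calculated value. The old bond at the migrating carbon runs from C8-C6 measuring 1.51 Å at the reactant end of the path to C8-C6 measuring 1.60 Å at the transition state.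

Lengths are one measure, and bond orders and charges are another. The bond orders are of Wiberg's kind, in the IAO basis and the charges are IAO charges, at B3LYP-D3(BJ)/def2-SVP. On the nitrogen that leaves, the calculation has N2 with a charge of 0.36 e at the reactant end of the path, then N2 with a charge of 0.14 e at the transition state. At the saddle point the three bonds in play show N1-N2 with a bond order of 0.46, C8-C6 with a bond order of 0.77 and C8-N1 with a bond order of 0.17. N1-N2 has covered 68% of the way to its product bond order. C8-C6 has covered 21% of the way to its product bond order. C8-N1 has covered 16% of the way to its product bond order. On average the three forming and breaking bonds stand at 35% of their change in bond order. As to the place of this structure on the path, the blind forecast that the transition state would be central does not hold: the saddle point is early.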